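Which bonds have to be made and broken in `[N-:3]=[N+:6]=[O:8].C/[CH:4]=[CH:2]/CO>>C[C@H:4]1[O:8][N:6]=[N:3][C@@H:2]1CO`, and between which labelled atoms? The step drawn here, read from left to right, is a 1,3-dipolar cycloaddition of nitrous oxide to an alkene. The bonds to be made are O8-C4 and N3-C2. C4-C2 drops to a single bond, O8-N6 drops to a single bond, and no atom leaves its partner. On the left, nitrous oxide is an open chain of three atoms, N3, N6 and O8, with a formal negative charge on N3 and a formal positive charge on N6. Its partner is an alcohol with a chain of four carbons and a trans double bond between C4 and C2. C4 bears a methyl group and one hydrogen, and C2 bears a hydroxymethyl group and one hydrogen. On the right stands one neutral molecule with a five-membered ring running O8, N6, N3, C2, C4. The formal charges on N3 and N6 are gone, and C4 and C2 are stereocentres as drawn. Reaction energies are differences between the separate, relaxed molecules of the two sides; all energies are electronic energies in the gas phase; the geometries come from B3LYP-D3(BJ)/def2-SVP and stay the same at both levels. This step's reaction energy reads -11.1 kcal/mol at B3LYP-D3(BJ)/def2-SVP and -15.7 kcal/mol at ωB97M-V/def2-TZVP; the shift is -4.6 kcal/mol. In this class, with 284 steps counted, the median shift is -4.8 kcal/mol, with eight of ten between -6.0 kcal/mol and -3.9 kcal/mol; this step, one of those counted, lies inside that span. On a further step of the class, the class's rule gives that step's reaction energy at ωB97M-V/def2-TZVP as the one at B3LYP-D3(BJ)/def2-SVP less 4.8 kcal/mol, give or take 1.2 kcal/mol, as far as that span reaches from the median; that margin is on the change of level alone. This step by the rule: -11.1 kcal/mol less 4.8 kcal/mol comes to -15.9 kcal/mol; at ωB97M-V/def2-TZVP the calculation gives -15.7 kcal/mol, a gap of 0.2 kcal/mol, inside the margin; if the 4.8 kcal/mol is left out, the gap comes to 4.6 kcal/mol.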